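Start with the ring as drawn, `C[CH:4]1[NH:6][CH:7](C)[CH:9](C)[CH:2]1N`. It is a saturated ring of five atoms with one nitrogen, N6, which carries a hydrogen. On either side of N6 stand C4 and C7, each bearing a methyl group. The remaining two ring carbons are C2, which carries the amino group, and C9, which carries a methyl group. The products are `C[CH-:4]/[NH+:6]=[CH:7]/C` and `C/[CH:9]=[CH:2]\N`. To get there, C2-C4 breaks and C7-C9 breaks. The three atoms C4, N6 and C7 leave as one fragment, drawn with a positive charge on N6 and a negative charge on C4, and N6-C7 rises to a double bond. C2 and C9 leave as the other fragment, and C2-C9 rises to a double bond with the amino group still on C2. No hydrogen moves.

What would one expect from this alone? The forecaster reasoned that only two ring bonds are cut and nothing else is made, so the path should run as a single event through one transition state. It reasoned that the amino group on C2 could support the character developing on that carbon as C2-C4 stretches, and that C4 next to the ring nitrogen could take up the negative charge. The forecaster thought C7-C9 had no such help from its neighbours (mistakenly, since C7 stands next to the ring nitrogen just as C4 does and only the amino group is lacking), so C2-C4 was expected to change before C7-C9. The forecaster judged the charged fragment to be costly in energy, so the splitting should cost a good deal of energy and the transition state should come late. For the same reason a barrier of considerable height was expected.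

Now to the path itself, from the ring toward the two fragments. Two conventions come before any value: the level is B3LYP-D3(BJ)/def2-SVP in the gas phase and the energies are given in electronic energy, unless something else is named; a barrier is counted from the minimum at the reactant end of the path; and by bond order is meant the Wiberg bond order in the IAO basis.

The thing to watch in the middle of the change is how the two ring bonds compare in length and bond order: at 49% of the stretch of the path in which the bonds change the electronic energy at B3LYP-D3(BJ)/def2-SVP in the gas phase is 56.9 kcal/mol above the minimum at the reactant end of the path, with C2-C4 at 2.37 Å (bond order 0.46), C7-C9 at 2.11 Å (0.54). Each bond has its own midpoint. C2-C4 is half changed at 47% of the stretch of the path in which the bonds change, and C7-C9 is half changed at 52% of that stretch. On the sequence of the two cuts, the blind forecast that C2-C4 would change before C7-C9 along the path has the numbers leaning in its favour: they put C2-C4 ahead, though not by enough on every measure for a firm call.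

Where does the top of the hill stand? According to the calculation, the transition state comes at 65% of the stretch of the path in which the bonds change. At that place C2-C4 and C7-C9 are about equally far along at the transition state. The blind forecast that the transition state would be late holds: judged by how far the bond changes have come, the transition state is late.

Beyond the top, look at what remains between the two fragments at the end of the change: at 99% of the stretch of the path in which the bonds change the electronic energy at B3LYP-D3(BJ)/def2-SVP in the gas phase is 55.1 kcal/mol above the minimum at the reactant end of the path, with C2-C4 at 2.91 Å (bond order 0.06), C7-C9 at 2.75 Å (0.06). As for the form of the whole path, the blind forecast that the path would run in one stage holds: the path runs in one stage.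

That leaves the height. The path's own top corresponds to a barrier in electronic energy above the minimum at the reactant end of the path at B3LYP-D3(BJ)/def2-SVP in the gas phase that comes to 60.6 kcal/mol. Single points on the same geometries yield a barrier in electronic energy above the minimum at the reactant end of the path at ωB97M-V/def2-TZVP//B3LYP-D3(BJ)/def2-SVP in the gas phase that comes to 73.2 kcal/mol. Against the former value, the blind forecast of 45.0 kcal/mol for the barrier in electronic energy above the minimum at the reactant end of the path at B3LYP-D3(BJ)/def2-SVP in the gas phase lies 15.6 kcal/mol under the calculated value.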